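Which bonds have to be made and broken to turn the open chain of `O=[C:8]=[CH:6]/[CH:7]=[CH:5]\[CH:9]=[CH:2]/C1OCCO1>>O=[C:8]1[CH:6]=[CH:7][CH:5]=[CH:9][C@H:2]1C1OCCO1` into its ring? As drawn, from left to right, this step is a six-electron ring closure of a dienylketene to a cyclohexa-2,4-dienone. The drawing has one bond to make, C8-C2, and none to break. C8-C6 drops to a single bond, C7-C5 drops to a single bond, and C9-C2 drops to a single bond. C6-C7 rises to a double bond, and C5-C9 rises to a double bond. In the reactant, C8 is the ketene carbon: it bears the oxygen and no hydrogen. C2, at the other end of the chain, bears one hydrogen and a five-membered dioxolane ring, attached through the carbon between that ring's two oxygens. The C7-C5 double bond is drawn cis, with C6 and C9 on one side. The product holds a new six-membered ring of C8, C6, C7, C5, C9 and C2. In it, C8 is a ketone carbon, and C2 is a saturated stereocentre bearing its hydrogen and the dioxolane ring. The geometries come from B3LYP-D3(BJ)/def2-SVP; the barriers, electronic energies in the gas phase, count from the minimum at the reactant end of the path. From B3LYP-D3(BJ)/def2-SVP to B3LYP-D3(BJ)/def2-TZVP this step's barrier goes from 11.3 kcal/mol to 12.9 kcal/mol: by +1.6 kcal/mol. Over 62 steps of the class, computed alike, that change has a median of +1.0 kcal/mol; its middle eight tenths run from +0.8 kcal/mol to +1.2 kcal/mol: this step lies over the upper end of that span. Take the barrier at B3LYP-D3(BJ)/def2-SVP of a next step computed alike and add the median of its class; the barrier at B3LYP-D3(BJ)/def2-TZVP should lie within 0.2 kcal/mol of that: the sum lay that near in eight of ten or more of the steps counted. Taken as it is, this step's barrier at B3LYP-D3(BJ)/def2-SVP misses the one at B3LYP-D3(BJ)/def2-TZVP by 1.6 kcal/mol; adding the median gives 12.3 kcal/mol and leaves 0.6 kcal/mol: outside the allowance. This step does not belong to the 62 steps counted.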